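What is "the barrier" of the step `CCC[C@@:9]1(CC)[CH2:8][C:6](=O)[O:5]1>>CCC[C:9](CC)=[CH2:8].O=[C:6]=[O:5]`, and which numbers can be quoted for its one saddle point?

C8-C6 breaks and C9-O5 breaks; C8-C9 rises to a double bond and O5-C6 rises to a double bond. The ring of the reactant has four atoms. C9 carries a propyl and an ethyl group, C8 is a methylene carbon, and C6 carries a carbonyl oxygen beside O5. C6 and O5 end up in carbon dioxide, C8 and C9 in the alkene. As drawn, from left to right, this step is a loss of carbon dioxide from a beta-lactone ([2+2] cycloreversion to an alkene).

Three questions stand open. How high does the saddle point lie above the reactant? Which kind of energy, which zero, which level and which medium does that number belong to? How far does the number move when the level or the medium changes?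

A barrier is a difference between two points of one energy surface, a saddle point and a minimum, and the statement of it is incomplete until its terms are fixed. Unless something else is named, an energy here is an electronic energy at ωB97M-V/def2-TZVP on geometries from B3LYP-D3(BJ)/def2-SVP in the gas phase, and a barrier is counted from the reactant at its lowest located minimum. For this saddle point the calculation gives a barrier of 37.4 kcal/mol in electronic energy above the reactant at its lowest located minimum at ωB97M-V/def2-TZVP//B3LYP-D3(BJ)/def2-SVP in the gas phase.

The same saddle point can be evaluated with other functionals and basis sets. Keeping the structures of the saddle point and of the minima on both sides as B3LYP-D3(BJ)/def2-SVP gave them, the barrier in electronic energy above the reactant at its lowest located minimum in the gas phase is 32.6 kcal/mol at B3LYP-D3(BJ)/def2-SVP, 37.5 kcal/mol at PBE0-D3(BJ)/def2-SVP, 34.9 kcal/mol at PBE0-D3(BJ)/def2-TZVP, 36.6 kcal/mol at ωB97X-D/def2-TZVP and 37.4 kcal/mol at ωB97M-V/def2-TZVP.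

Each of these can be set beside the level that produced the structures. The first comparison keeps the basis set of the geometries and changes the functional. Going from B3LYP-D3(BJ)/def2-SVP to PBE0-D3(BJ)/def2-SVP//B3LYP-D3(BJ)/def2-SVP, in electronic energy in the gas phase, raises the barrier, counted from the reactant at its lowest located minimum, by 4.8 kcal/mol. The second comparison keeps that new functional and changes the basis set as well. Going from B3LYP-D3(BJ)/def2-SVP to PBE0-D3(BJ)/def2-TZVP//B3LYP-D3(BJ)/def2-SVP, in electronic energy in the gas phase, raises the barrier, counted from the reactant at its lowest located minimum, by 2.3 kcal/mol. The third comparison takes another functional again. Going from B3LYP-D3(BJ)/def2-SVP to ωB97X-D/def2-TZVP//B3LYP-D3(BJ)/def2-SVP, in electronic energy in the gas phase, raises the barrier, counted from the reactant at its lowest located minimum, by 4.0 kcal/mol.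

The medium comes last, with two continuum models for each of two solvents. One solvent comes first, under both models. Going from the gas phase to a conductor-like polarizable continuum model of acetonitrile at B3LYP-D3(BJ)/def2-SVP, in electronic energy, lowers the barrier, counted from the reactant at its lowest located minimum, by 4.2 kcal/mol. Going from the gas phase to the SMD (solvation model based on density) continuum model of acetonitrile at B3LYP-D3(BJ)/def2-SVP, in electronic energy, lowers the barrier, counted from the reactant at its lowest located minimum, by 3.7 kcal/mol. The second solvent comes next, again under both models. Going from the gas phase to a conductor-like polarizable continuum model of toluene at B3LYP-D3(BJ)/def2-SVP, in electronic energy, lowers the barrier, counted from the reactant at its lowest located minimum, by 2.1 kcal/mol. Going from the gas phase to the SMD (solvation model based on density) continuum model of toluene at B3LYP-D3(BJ)/def2-SVP, in electronic energy, lowers the barrier, counted from the reactant at its lowest located minimum, by 1.6 kcal/mol.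

Where the step leads comes last. This step ends with a -9.5 kcal/mol reaction energy in electronic energy between the minima at the two ends of the path at B3LYP-D3(BJ)/def2-SVP in the gas phase. Beside it stands a -6.9 kcal/mol reaction energy in electronic energy between the minima at the two ends of the path at ωB97M-V/def2-TZVP//B3LYP-D3(BJ)/def2-SVP in the gas phase.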